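In `N#[C:4][C@H:7](N)[C:2](=O)[OH:8]` the carbon C7 carries four different things: a hydrogen, an amino group, the cyano carbon C4 and the carboxyl carbon C2. The carboxyl carbon in turn holds a carbonyl oxygen and the hydroxyl oxygen O8. The reacting atoms thus lie in a short chain, C4 on C7, C7 on C2, C2 on O8, and only the two ends of that chain, C4 and O8, are unconnected in the drawn reactant.

The products are `N[CH:7]=[C:2]=O` and `N#[C:4][OH:8]`. Reading them against the reactant fixes what has to happen. The hydroxyl group leaves the carboxyl carbon, so C2-O8 breaks. The cyano group leaves the central carbon, so C7-C4 breaks. The two departing groups are joined to each other, so O8-C4 forms. What remains is the amino-substituted fragment, in which C7-C2 rises to a double bond while C2 keeps its carbonyl oxygen. At the saddle point the reacting atoms C4, C7, C2 and O8 form a ring of four atoms. The hydrogen on O8 stays on O8 throughout, and the amino group and the nitrile nitrogen are spectators as drawn.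

Two questions are open. How high is the barrier for an exchange of this kind within one molecule? And how does the number depend on the level at which the energy is evaluated? The saddle point and the minima on both sides were optimised at B3LYP-D3(BJ)/def2-SVP; every other level enters as a single point on those structures. On conventions, what follows is electronic energy at B3LYP-D3(BJ)/def2-SVP in the gas phase wherever nothing else is named, with each barrier counted from the minimum at the reactant end of the path.

For the step as optimised, the calculation finds a barrier in electronic energy above the minimum at the reactant end of the path at B3LYP-D3(BJ)/def2-SVP in the gas phase that comes to 85.5 kcal/mol. Between the two ends of the path it yields a reaction energy in electronic energy between the minima at the two ends of the path at B3LYP-D3(BJ)/def2-SVP in the gas phase that comes to 44.0 kcal/mol.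

The nearest relative by name is the same level with the dispersion term left out. Here the result is a barrier in electronic energy above the minimum at the reactant end of the path at B3LYP/def2-SVP//B3LYP-D3(BJ)/def2-SVP in the gas phase that comes to 85.8 kcal/mol, and at B3LYP-D3(BJ)/def2-SVP, in electronic energy, the D3(BJ) dispersion term moves the barrier, counted from the minimum at the reactant end of the path, by 0.4 kcal/mol, which counts as about the same. The companion quantity is a reaction energy in electronic energy between the minima at the two ends of the path at B3LYP/def2-SVP//B3LYP-D3(BJ)/def2-SVP in the gas phase that comes to 43.4 kcal/mol.

Next come the two levels with the other basis set. One of them returns a barrier in electronic energy above the minimum at the reactant end of the path at M06-2X/def2-TZVP//B3LYP-D3(BJ)/def2-SVP in the gas phase that comes to 88.9 kcal/mol. In terms of the difference, set against B3LYP-D3(BJ)/def2-SVP, M06-2X/def2-TZVP//B3LYP-D3(BJ)/def2-SVP raises the barrier, counted from the minimum at the reactant end of the path, by 3.4 kcal/mol, both in electronic energy in the gas phase. It is accompanied by a reaction energy in electronic energy between the minima at the two ends of the path at M06-2X/def2-TZVP//B3LYP-D3(BJ)/def2-SVP in the gas phase that comes to 45.9 kcal/mol.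

The remaining level supplies a barrier in electronic energy above the minimum at the reactant end of the path at ωB97M-V/def2-TZVP//B3LYP-D3(BJ)/def2-SVP in the gas phase that comes to 87.0 kcal/mol, along with a reaction energy in electronic energy between the minima at the two ends of the path at ωB97M-V/def2-TZVP//B3LYP-D3(BJ)/def2-SVP in the gas phase that comes to 47.7 kcal/mol. For this case, set against B3LYP-D3(BJ)/def2-SVP, ωB97M-V/def2-TZVP//B3LYP-D3(BJ)/def2-SVP raises the barrier, counted from the minimum at the reactant end of the path, by 1.5 kcal/mol, both in electronic energy in the gas phase.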